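`c1ccc(CC[C:5]#[CH:3])cc1.Cl[B:8](Cl)[Cl:7]`

Which bonds have to be made and broken among C5, C3, B8 and Cl7 can be read off the drawing: `c1ccc(CC[C:5]#[CH:3])cc1.Cl[B:8](Cl)[Cl:7]>>Cl[B:8](Cl)/[C:5](CCc1ccccc1)=[CH:3]\[Cl:7]`. The step drawn here, read from left to right, is a haloboration of an alkyne, boron and the halogen adding to one side over four centres. The alkyne on the left is a benzene ring carrying a chain of two methylene groups, and that chain ends at C5. C5 is triple-bonded to C3, the end carbon of the molecule, which carries one hydrogen. The other molecule on the left is boron trichloride: B8 with three chlorines on it, Cl7 among them. Two bonds are new on the product side, C5-B8 and C3-Cl7, and B8-Cl7 is gone. Cl7 passes from B8 to C3. C5-C3 is a triple bond on the left and a double bond on the right. The single molecule on the right is an alkene bearing a dichloroboryl group. C5 carries B8 and the chain to the benzene ring, beside its double bond to C3. C3 carries Cl7 and its hydrogen. B8 carries C5 and two chlorines. Both levels are run on one set of geometries, from B3LYP-D3(BJ)/def2-SVP; electronic energies in the gas phase are used throughout; by reaction energy is meant the difference between the separate, relaxed molecules of the two sides. This step's reaction energy reads -20.9 kcal/mol at B3LYP-D3(BJ)/def2-SVP and -17.6 kcal/mol at B3LYP-D3(BJ)/def2-TZVP; that is a shift of +3.3 kcal/mol. Within the class, over 62 counted steps, shifts run from +2.4 kcal/mol to +4.0 kcal/mol in eight cases of ten, with a median of +3.1 kcal/mol; this step is among those counted and lies inside that span. For a further step of this class, add 3.1 kcal/mol to its reaction energy at B3LYP-D3(BJ)/def2-SVP to estimate the one at B3LYP-D3(BJ)/def2-TZVP, allowing 0.9 kcal/mol (how far the span above reaches from its median); what the margin covers is the shift's spread among the counted steps, not the error of either level. On this step: -20.9 kcal/mol plus 3.1 kcal/mol gives -17.8 kcal/mol; at B3LYP-D3(BJ)/def2-TZVP the calculation gives -17.6 kcal/mol, a gap of 0.2 kcal/mol, inside the margin.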